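In `c1ccccc1[C:8](=[CH2:9])N(C(CCl)=O)c1ccccc1.C[CH:5]C>>C(=O)(N(c1ccccc1)[C:8](c1ccccc1)[CH2:9][CH:5](C)C)CCl`, C8 carries a phenyl ring and a nitrogen atom, and that nitrogen also bears a second phenyl ring and a chloroacetyl group. C9 is a bare methylene end, and C5 is the radical carbon of the isopropyl radical, with two methyl groups on it. The new bond C9-C5 forms, and C9-C8 becomes single. In the product as drawn, C8 carries the unpaired electron.

The drawing shows an attack of a carbon radical on the unsubstituted end of a vinyl arene.

From the structures the forecaster expected a clearly exothermic addition. It reasoned that the transition state should therefore be early, with a long forming bond. The forecaster thought the isopropyl radical nucleophilic and the alkene not strongly electron rich, so that polar repulsion should be small. Attack at the remote C9 should meet hindrance mainly from the two methyl groups of the radical. The forecaster judged that the electronic barrier should be small for these reasons. It also reasoned that the partners in contact must partly give up that contact, and that this should add to the barrier. The forecaster assumed that the free-energy correction should be small and slightly positive.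

Barriers start from the partners' complex, in gas-phase free energy (298 K, 1 atm, Grimme's treatment of low modes).

The origin of both energies and geometries is a neural network potential, OrbMol v2.

The transition state has C9-C5 at 2.34 Å in the transition structure and a C9-C8 distance of 1.36 Å in the transition structure. On the forming bond, the guess of 2.32 Å for C9-C5 ended up 0.02 Å too short. In the reactant the alkene bond shows C9-C8 at 1.33 Å at the reactant end of the path. The product shows C9-C5 of length 1.55 Å in the path's last minimum and a C9-C8 distance of 1.50 Å at the path's product end.

How high is the step? The computation returns a 6.8 kcal/mol barrier. The blind forecast of 8.0 kcal/mol for the barrier proved 1.2 kcal/mol too high. For the overall step, the computed energetics come to a reaction energy of -24.0 kcal/mol, from one end of the path to the other. Just one starting conformer and arrangement of the partners was followed. The potential imitates ωB97M-V with def2-TZVPD.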